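Which bonds change in this step, and what does its barrier come to? As drawn, `C[C:1]#[N+:3][CH2-:9].C[C:8]#[C:4]c1ccc(Br)cc1>>C[C:1]1=[N:3][CH2:9][C:4](c2ccc(Br)cc2)=[C:8]1C`, methyl groups sit on C1 and C8, a para-bromophenyl group sits on C4, and N3 links C1 to the methylene end C9. As drawn, from left to right, this step is a 1,3-dipolar cycloaddition of a nitrile ylide to an alkyne. One molecule is the nitrile ylide: C1 has a triple bond to N3, N3 bears the formal positive charge, and C9 bears the formal negative charge. The other is the alkyne, with its triple bond between C8 and C4. Two bonds form: C1-C8 joins the carbon end of the ylide at C1 to the methyl-bearing alkyne carbon, and C9-C4 joins the methylene end to the aryl-bearing alkyne carbon. These new bonds close a neutral five-membered ring of C1, N3, C9, C4 and C8. In that ring C1 has a double bond to N3, C9 is a methylene group between N3 and C4, and C8-C4 is a double bond. Barriers from the complex of the two partners, in electronic energy, in the gas phase, on geometries optimised at B3LYP-D3(BJ)/def2-SVP. This step's barrier is 12.5 kcal/mol at B3LYP/def2-SVP and 12.1 kcal/mol at B3LYP-D3(BJ)/def2-SVP: it moves by -0.4 kcal/mol. In its class, 42 steps computed alike, the same change comes to -1.7 kcal/mol in the median and to between -2.8 kcal/mol and -0.5 kcal/mol in eight of ten: this step lies over the upper end of that span. For a next step computed alike expect the barrier at B3LYP-D3(BJ)/def2-SVP within 1.2 kcal/mol of its barrier at B3LYP/def2-SVP plus the class's median: of the steps counted, eight of ten or more bear that out. If nothing is added, this step's barrier at B3LYP/def2-SVP is 0.4 kcal/mol off the one at B3LYP-D3(BJ)/def2-SVP; adding the median gives 10.8 kcal/mol and leaves 1.3 kcal/mol: outside the allowance; for this one step adding the median widens the miss. This step is one of the 42 steps counted.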